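The furan `CC(=O)N[c:8]1[cH:5][cH:3][cH:7]o1` carries an acetamido group on C8, one of the two ring carbons bonded to the ring oxygen; the other such carbon, C7, bears hydrogen. Its partner `COC(=O)C[CH:6]=[O:1]` is an aldehyde, and the carbonyl carbon C6 is joined to a methylene group that carries a methyl ester. The whole reaction as drawn is `CC(=O)N[c:8]1o[cH:7][cH:3][cH:5]1.COC(=O)C[CH:6]=[O:1]>>COC(=O)C[C@H:6]1[C@H:7]2O[C@:8](NC(C)=O)([CH:5]=[CH:3]2)[O:1]1`. As drawn, from left to right, this step is a hetero-Diels-Alder reaction of a diene with a heterodienophile. Two bonds form: C7-C6 joins the ring to the aldehyde carbon, and C8-O1 closes a new ring. The C6-O1 bond drops to a single bond, C3-C5 rises to a double bond, and C7-C3 and C5-C8 drop to single bonds. The ring oxygen ends up bridging C7 and C8. This path is exo, and at the transition state the reacting atoms form a ring of six atoms.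

The forecaster reasoned that the acetamido group makes the furan strongly electron rich. It thought the aldehyde only weakly activated by the ester on the neighbouring methylene. A carbonyl group should still be a reasonable partner for such a furan, so the barrier should lie clearly below that of plain furan with a simple alkene. The forecaster judged that the two new sigma bonds would only partly repay the lost ring stabilisation of the furan and the lost carbonyl pi bond. It expected some extra stabilisation at C8, which would carry nitrogen and two oxygens. The step should end downhill in electronic energy.

For the numbers that follow, unless the sentence names something else, read every energy as electronic energy at ωB97M-V/def2-TZVP on geometries from B3LYP-D3(BJ)/def2-SVP in the gas phase and every barrier as measured from the separated molecules. The calculation gives a barrier of 15.2 kcal/mol at ωB97M-V/def2-TZVP//B3LYP-D3(BJ)/def2-SVP in the gas phase, in electronic energy, above the separated molecules. The blind forecast of 19.0 kcal/mol for the barrier in electronic energy above the separated molecules at ωB97M-V/def2-TZVP//B3LYP-D3(BJ)/def2-SVP in the gas phase came out 3.8 kcal/mol too high.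

From where is the barrier counted? The complex of the two partners offers a second starting point. The same saddle point then shows a barrier of 26.4 kcal/mol at ωB97M-V/def2-TZVP//B3LYP-D3(BJ)/def2-SVP in the gas phase, in electronic energy, above the complex of the two partners. Counted from the complex of the two partners the barrier in electronic energy at B3LYP-D3(BJ)/def2-SVP in the gas phase is 16.6 kcal/mol higher than counted from the separated molecules. One caution: in a basis of this size each partner borrows the other's basis functions once the two are close, which lowers the complex and the transition state by a few kcal/mol against the separated molecules (basis-set superposition).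

Next comes the level of theory. Keeping the structures of the saddle point and of the minima on both sides as B3LYP-D3(BJ)/def2-SVP gave them, the barrier in electronic energy above the separated molecules in the gas phase is 12.0 kcal/mol at B3LYP-D3(BJ)/def2-SVP, 10.9 kcal/mol at B3LYP-D3(BJ)/6-31G(d), 15.7 kcal/mol at M06-2X/6-311+G(d,p), 12.1 kcal/mol at M06-2X/6-31G(d) and 15.2 kcal/mol at ωB97M-V/def2-TZVP. Set against the level of the geometries, from B3LYP-D3(BJ)/def2-SVP to B3LYP-D3(BJ)/6-31G(d)//B3LYP-D3(BJ)/def2-SVP the barrier, counted from the separated molecules, falls by 1.1 kcal/mol; both barriers are in electronic energy in the gas phase. In the next pairing, from B3LYP-D3(BJ)/def2-SVP to M06-2X/6-31G(d)//B3LYP-D3(BJ)/def2-SVP the barrier, counted from the separated molecules, moves by 0.1 kcal/mol: the two values count as about the same; both barriers are in electronic energy in the gas phase. The last pairing completes the set, and from B3LYP-D3(BJ)/def2-SVP to M06-2X/6-311+G(d,p)//B3LYP-D3(BJ)/def2-SVP the barrier, counted from the separated molecules, rises by 3.7 kcal/mol; both barriers are in electronic energy in the gas phase.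

The step shows a reaction energy of -5.3 kcal/mol at ωB97M-V/def2-TZVP//B3LYP-D3(BJ)/def2-SVP in the gas phase, in electronic energy, between the separate, relaxed molecules of the two sides. The blind forecast of -8.0 kcal/mol for the reaction energy in electronic energy between the separate, relaxed molecules of the two sides at ωB97M-V/def2-TZVP//B3LYP-D3(BJ)/def2-SVP in the gas phase came out 2.7 kcal/mol too low. The path runs to a reaction energy of 5.9 kcal/mol at ωB97M-V/def2-TZVP//B3LYP-D3(BJ)/def2-SVP in the gas phase, in electronic energy, between the minima at the two ends of the path. The same path shows a reaction energy of 15.3 kcal/mol at B3LYP-D3(BJ)/def2-SVP in the gas phase, in electronic energy, between the minima at the two ends of the path.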